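A: Here is the step: `[Cu:3]<-1(<-[CH2:1]=[CH:4]1CSc1c2c(nc(n1)-c1ccc(cc1)C)ccc(c2)Cl)([B:2]1OCCO1)<-[P:5](C(C)C)(C(C)C)C(C)C>>[Cu:3]([C@@H:4](CSc1c2c(ccc(c2)Cl)nc(n1)-c1ccc(cc1)C)[CH2:1][B:2]1OCCO1)<-[P:5](C(C)C)(C(C)C)C(C)C`. As drawn, C1-B2 forms, and Cu3-B2 and Cu3-C1 break.

B: In kind, the step is an insertion of an alkene into a copper-boron bond that leaves copper on the inner carbon.

A: What sits on the metal?

B: At the start Cu3 bears triisopropylphosphine and a boryl group. The alkene C4-C1 sits side-on on Cu3 as well. C1 bears only hydrogens, while C4 carries a methylene thioether ending in a chloroquinazoline with a tolyl group. B2 lies in a ring closed by an ethylene glycol unit. The drawing set the direction of addition, the calculation did not find it, and the direction that puts Cu3 on C1 is not covered here.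

A: Which method stands behind this account?

B: The energies and structures were taken from OrbMol v2 (a neural network potential); OrbMol v2 approximates ωB97M-V/def2-TZVPD, and a small network taught at this level on similar steps corrected geometries and energies alike. All three points were computed as singlets. The other steps of the cycle were left out. No other reactive group of the molecule was tested.

A: And the forecast?

B: The forecaster saw the structures, the type of step, the method and a remark on the start, but no number. The forecaster reasoned that the unsubstituted end, C1, was the less hindered one and took the boron, while the substituted carbon, C4, ended on copper. It pictured the alkene side-on in the trigonal plane beside the boryl group, with the empty orbital of B2 reaching for C1 as the electrons of the Cu3-B2 bond shifted onto that carbon, and it expected an early saddle point. It judged the boryl group a strong donor that migrated easily, and the phosphine bulky but a good donor that kept copper electron-rich. From this it expected a modest barrier, somewhat lower than for a more hindered boryl group. It reasoned that Cu3-B2 stretched only slightly at the transition state, boron keeping contact with copper while it engaged C1, and that the alkene bond lengthened moderately. It judged the trade of a weak alkene hold and a Cu3-B2 bond for a strong C1-B2 bond and a copper-alkyl bond to be strongly downhill. It expected a linear alkyl at the end, possibly helped by weak contact from sulfur or ring nitrogen, with the secondary alkyl carbon and the phosphine bulk costing a little.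

A: What did the calculation find?

B: The scale is gas-phase electronic energy, from the starting minimum. The step passes over a 10.4 kcal/mol barrier. One initial conformer lies behind the barrier. The end lies 22.8 kcal/mol below the start. The end then faces a return barrier of 33.2 kcal/mol. Zero-point energy is left out of the electronic energies.

A: And the bonds around the metal?

B: Cu3-B2 is 2.05 Å at the outset and 2.04 Å at the top. Cu3-C1 goes from 2.07 Å through 1.96 Å at the top to 2.83 Å. At the top Cu3-C4 measures 2.03 Å; it is 2.14 Å at the outset and 1.97 Å at the finish. At the top Cu3-P5 reads 2.18 Å; it is 2.27 Å at the outset and 2.22 Å at the finish. At the outset C4-C1 is 1.37 Å, at the top 1.47 Å, at the finish 1.55 Å. At the finish C1-B2 comes to 1.56 Å. No length is given for C1-B2 in the transition state, where the method is less certain.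

A: Then the verdicts.

B: On the barrier the forecaster gave 9.0 kcal/mol, which is 1.4 kcal/mol too low. The guess of -25.0 kcal/mol for the end minus the start ended up 2.2 kcal/mol too low. On Cu3-B2 in the transition state the forecaster gave 2.14 Å, which is 0.10 Å too long.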